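`COC(OC)[N+:3]([B-:1](Cl)(Cl)[CH2:8][CH:6]=[CH2:9])=[CH2:4]`

A: Look at the two atoms that carry charges. Boron B1 bears a formal minus and holds two chlorines, an allyl group bound through its methylene end C8, and N3. Nitrogen N3 bears a formal plus, holds a dimethoxymethyl group, and is double-bonded to the methylene carbon C4. The allyl group has its double bond between C6 and its far end C9. Drawn out, the step is `COC(OC)[N+:3]([B-:1](Cl)(Cl)[CH2:8][CH:6]=[CH2:9])=[CH2:4]>>COC(OC)[N:3]([B:1](Cl)Cl)[CH2:4][CH2:9][CH:6]=[CH2:8]`.

B: And what kind of step is that?

A: As drawn, from left to right, this step is a transfer of the allyl group from boron to the imine carbon within the adduct of an allylborane with an imine, over a ring of six, giving an aminoborane.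

B: Then which bonds change?

A: C9-C4 forms and C8-B1 breaks. C6-C8 rises to a double bond, C9-C6 drops to a single bond, and N3-C4 drops to a single bond. The product has lost both formal charges: B1 keeps its two chlorines and stays on N3, and C8 is now the methylene end of a butenyl chain that runs from C4.

B: Where do the geometries come from?

A: The saddle point and the minima on both sides were optimised at B3LYP-D3(BJ)/def2-SVP, and every other level is a single point on those geometries. At the saddle point, B1, N3, C4, C9, C6 and C8 form a ring of six atoms, chair in shape.

B: Two things are open, then. How high is the barrier at the level of the geometries, and how far does the number differ at each other level?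

A: Let me fix the convention: unless something else is named, barriers are counted from the reactant at its lowest located minimum and given in electronic energy, in the gas phase, at B3LYP-D3(BJ)/def2-SVP.

B: Take the shifts ahead of the barriers, one basis set after another. What does M06-2X/6-31G(d) do?

A: With B3LYP-D3(BJ)/def2-SVP as the reference, M06-2X/6-31G(d)//B3LYP-D3(BJ)/def2-SVP moves the barrier, counted from the reactant at its lowest located minimum, by no more than 0.4 kcal/mol, in electronic energy in the gas phase: the two values count as about the same.

B: And M06-2X/6-311+G(d,p)?

A: With B3LYP-D3(BJ)/def2-SVP as the reference, M06-2X/6-311+G(d,p)//B3LYP-D3(BJ)/def2-SVP gives a barrier, counted from the reactant at its lowest located minimum, that is 2.1 kcal/mol higher, in electronic energy in the gas phase.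

B: What about M06-2X/def2-TZVP?

A: With B3LYP-D3(BJ)/def2-SVP as the reference, M06-2X/def2-TZVP//B3LYP-D3(BJ)/def2-SVP gives a barrier, counted from the reactant at its lowest located minimum, that is 2.6 kcal/mol higher, in electronic energy in the gas phase.

B: That leaves PBE0-D3(BJ)/def2-TZVP.

A: With B3LYP-D3(BJ)/def2-SVP as the reference, PBE0-D3(BJ)/def2-TZVP//B3LYP-D3(BJ)/def2-SVP gives a barrier, counted from the reactant at its lowest located minimum, that is 1.1 kcal/mol lower, in electronic energy in the gas phase.

B: Now the barriers themselves, in that same order, starting from the level of the geometries.

A: For the passage from the adduct to the aminoborane, the calculation gives a barrier of 3.1 kcal/mol at B3LYP-D3(BJ)/def2-SVP in the gas phase, in electronic energy, above the reactant at its lowest located minimum. Next in line stands a barrier of 3.5 kcal/mol at M06-2X/6-31G(d)//B3LYP-D3(BJ)/def2-SVP in the gas phase, in electronic energy, above the reactant at its lowest located minimum. Then comes a barrier of 5.2 kcal/mol at M06-2X/6-311+G(d,p)//B3LYP-D3(BJ)/def2-SVP in the gas phase, in electronic energy, above the reactant at its lowest located minimum.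

B: And the remaining two?

A: The third single point yields a barrier of 5.7 kcal/mol at M06-2X/def2-TZVP//B3LYP-D3(BJ)/def2-SVP in the gas phase, in electronic energy, above the reactant at its lowest located minimum. The last one yields a barrier of 2.0 kcal/mol at PBE0-D3(BJ)/def2-TZVP//B3LYP-D3(BJ)/def2-SVP in the gas phase, in electronic energy, above the reactant at its lowest located minimum.

B: Now the reaction energies, in the same order.

A: The step from adduct to aminoborane carries a -22.6 kcal/mol reaction energy at B3LYP-D3(BJ)/def2-SVP in the gas phase, in electronic energy, between the reactant and the product, each at its lowest located minimum. Next stands a -22.2 kcal/mol reaction energy at M06-2X/6-31G(d)//B3LYP-D3(BJ)/def2-SVP in the gas phase, in electronic energy, between the reactant and the product, each at its lowest located minimum. After it comes a -20.7 kcal/mol reaction energy at M06-2X/6-311+G(d,p)//B3LYP-D3(BJ)/def2-SVP in the gas phase, in electronic energy, between the reactant and the product, each at its lowest located minimum. The third single point yields a -21.9 kcal/mol reaction energy at M06-2X/def2-TZVP//B3LYP-D3(BJ)/def2-SVP in the gas phase, in electronic energy, between the reactant and the product, each at its lowest located minimum. The last one yields a -22.7 kcal/mol reaction energy at PBE0-D3(BJ)/def2-TZVP//B3LYP-D3(BJ)/def2-SVP in the gas phase, in electronic energy, between the reactant and the product, each at its lowest located minimum.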